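Given the drawing `Fc1ccc([C:1]#[N+:5][CH2-:8])cc1.COC(=O)C[C:2]#[CH:3]>>COC(=O)C[C:2]1=[CH:3][CH2:8][N:5]=[C:1]1c1ccc(F)cc1`, the forecaster reasoned that a step forming C1-C2 and C8-C3 should give off a great deal of heat, and that its transition state should therefore lie early, on the reactant side. As drawn, from left to right, this step is a 1,3-dipolar cycloaddition of a nitrile ylide to an alkyne. Partner A is `[CH2-:8][N+:5]#[C:1]c1ccc(F)cc1`, which bears C1, N5 and C8, and partner B is `[CH:3]#[C:2]CC(=O)OC`, which bears C2 and C3.

Reading the drawing as a chemist would, C1 carries the fluorophenyl ring and is triple-bonded to N5, and N5 carries the methylene end, C8. Formal charges sit on those last two atoms, plus on N5 and minus on C8. On the other molecule, C3 is the terminal alkyne carbon with its hydrogen, and C2 carries the side chain that ends in the ester group. C1-C2 and C8-C3 form in this step. The product is a five-membered ring.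

The forecaster pictured the reactive charge of the ylide mainly on C8. It reasoned that the ester chain would do little electronically but would get in the way at C2. The open terminal carbon C3 should therefore be the natural target for C8. The forecaster thought that C1 would be reluctant to bond, with the aryl group beside it and a substituted carbon as its target. It expected C8-C3 to be clearly the shorter contact at the transition state, and C1-C2 to be long.

On the height of the climb, the forecaster judged the ylide to be among the more reactive dipoles, with a small energy gap to a simple alkyne. It reasoned that this should ease the climb, but that some cost should remain because the conjugation with the aryl ring would be partly given up and the linear dipole would have to bend.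

Now the calculation, beginning with the geometry. The contact at the aryl end shows C1-C2 at 2.44 Å at the transition state. The forecast of 2.75 Å for C1-C2 proved 0.31 Å too long. The contact at the methylene end shows C8-C3 at 2.46 Å. The forecast of 2.25 Å for C8-C3 proved 0.21 Å too short. For scale, the finished ring has C1-C2 at 1.49 Å at the product end of the path and C8-C3 at 1.50 Å.

The optimised structure has a single imaginary frequency of 375i cm-1. In that motion, C1-C2 makes up 33% of the stretching of the two forming bonds in the imaginary mode, and C8-C3 makes up 67% of the stretching of the two forming bonds in the imaginary mode.

Next comes the question of how much bonding has happened. By bond order is meant the Wiberg bond order in the IAO basis, by charge the IAO charge, at B3LYP-D3(BJ)/def2-SVP. The new links carry a bond order of 0.20 for C1-C2 at the transition state and a bond order of 0.22 for C8-C3. Beside them stand a bond order of 2.65 for C2-C3 and a bond order of 1.47 for C8-N5. C1-C2 has covered 19% of the way to its product bond order, and C8-C3 has covered 21% of the way to its product bond order. At the transition state, C8-C3 and C1-C2 are about equally far along. The two forming bonds have made 20% of their change in bond order on average at the transition state. Along the path the bonds change in one stage. As for the place of the saddle point on the path, the blind forecast that the transition state would be early holds: the transition state is early.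

Charge crosses between the molecules as well: partner A has given up 0.10 e of charge at the transition state, and partner B has taken up 0.10 e of charge at the transition state. The orbitals of the ylide side are the HOMO of partner A at -5.5 eV at B3LYP-D3(BJ)/def2-SVP and the LUMO of partner A at -1.6 eV at B3LYP-D3(BJ)/def2-SVP. The alkyne side has the HOMO of partner B at -7.5 eV at B3LYP-D3(BJ)/def2-SVP and the LUMO of partner B at 0.1 eV at B3LYP-D3(BJ)/def2-SVP. The gap from the HOMO of partner A to the LUMO of partner B at B3LYP-D3(BJ)/def2-SVP, 5.6 eV, is smaller than the gap from the HOMO of partner B to the LUMO of partner A at B3LYP-D3(BJ)/def2-SVP, 5.9 eV.

Energies are what a chemist planning this step wants most. Unless the sentence names something else, read every energy as enthalpy at ωB97M-V/def2-TZVP on geometries from B3LYP-D3(BJ)/def2-SVP in the gas phase and every barrier as measured from the separated molecules. The whole step comes to a reaction energy of -92.8 kcal/mol at ωB97M-V/def2-TZVP//B3LYP-D3(BJ)/def2-SVP in the gas phase, in enthalpy, between the separate, relaxed molecules of the two sides.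

Bending the molecules into shape has its price. The electronic distortion energy of partner B at B3LYP-D3(BJ)/def2-SVP in the gas phase, 7.1 kcal/mol, is smaller than that of partner A, 11.7 kcal/mol. Next to that price stands an electronic interaction energy of -16.4 kcal/mol between the two distorted partners at the transition state at B3LYP-D3(BJ)/def2-SVP in the gas phase.

Solvent enters the count too. The barrier, counted from the separated molecules, rises by 2.2 kcal/mol on the way from the gas phase into the SMD (solvation model based on density) continuum model of toluene, at B3LYP-D3(BJ)/def2-SVP, in electronic energy. The barrier, counted from the separated molecules, rises by 2.6 kcal/mol on the way from the gas phase into the SMD (solvation model based on density) continuum model of acetonitrile, at B3LYP-D3(BJ)/def2-SVP, in electronic energy.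

That leaves the height of the climb in the gas phase. Level after level on the same structures (the saddle point and the minima on both sides, from B3LYP-D3(BJ)/def2-SVP), the barrier in enthalpy above the separated molecules in the gas phase reads 2.9 kcal/mol at B3LYP-D3(BJ)/def2-SVP, 4.4 kcal/mol at M06-2X/6-31G(d), 5.7 kcal/mol at ωB97X-D/def2-SVP, 8.1 kcal/mol at ωB97X-D/def2-TZVP and 6.5 kcal/mol at ωB97M-V/def2-TZVP. The blind forecast of 11.0 kcal/mol for the barrier in enthalpy above the separated molecules at ωB97M-V/def2-TZVP//B3LYP-D3(BJ)/def2-SVP in the gas phase proved 4.5 kcal/mol too high.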